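Start with the atoms that will react. The first partner is `[CH:1]#[N+:2][S-:5]`: C1 carries one hydrogen and a triple bond to N2, N2 carries a positive formal charge, and S5, bonded to N2, carries a negative one. The second partner is `COc1ccc(C[C:8]#[CH:4])cc1`. Its triple bond joins C4, which bears one hydrogen, to C8, which bears a methylene group. That methylene group links to a benzene ring with a methoxy group para to it.

How can these two molecules join? Each has two reacting ends, so there are two ways to pair them. The substituted carbon at sulfur path is `[CH:1]#[N+:2][S-:5].COc1ccc(C[C:8]#[CH:4])cc1>>COc1ccc(C[c:8]2[s:5][n:2][cH:1][cH:4]2)cc1`: C1-C4 forms and S5-C8 forms, giving `COc1ccc(Cc2ccns2)cc1`. The substituted carbon at carbon path is `[CH:1]#[N+:2][S-:5].COc1ccc(C[C:8]#[CH:4])cc1>>COc1ccc(C[c:8]2[cH:1][n:2][s:5][cH:4]2)cc1`: C1-C8 forms and S5-C4 forms, giving `COc1ccc(C[c:8]2[cH:1][n:2][s:5][cH:4]2)cc1`. Both products hold a five-membered ring of three carbon atoms, one nitrogen and one sulfur. The triple bonds C1-N2 and C4-C8 become bonds of that ring on each path.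

Which pairing ought to have the lower barrier? The forecaster reasoned that the alkyl-substituted alkyne would be the electron-rich partner. It reasoned that the filled orbital of the alkyne would meet the empty orbital of the other partner. The forecaster expected the larger lobes on C4 and on C1, and it argued that pairing these two atoms would give the strongest stabilization. The forecaster judged that C8 with its substituent would sit more easily beside sulfur than beside C1. The forecaster expected that the substituted carbon at sulfur path would have the lower barrier.

What follows is electronic energy at ωB97M-V/def2-TZVP on geometries from B3LYP-D3(BJ)/def2-SVP in the gas phase, with each barrier counted from the separated molecules, wherever nothing else is named. The blind forecast that the substituted carbon at sulfur path would have the lower barrier does not hold: the barrier in electronic energy above the separated molecules at ωB97M-V/def2-TZVP//B3LYP-D3(BJ)/def2-SVP in the gas phase on the substituted carbon at carbon path, 9.5 kcal/mol, and that on the substituted carbon at sulfur path, 10.1 kcal/mol, are about the same.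

How wide is the gap between the two? The barrier in electronic energy above the separated molecules at ωB97M-V/def2-TZVP//B3LYP-D3(BJ)/def2-SVP in the gas phase of the substituted carbon at sulfur path and that of the substituted carbon at carbon path lie 0.6 kcal/mol apart, which counts as about the same. The substituted carbon at carbon path and the substituted carbon at sulfur path lie too close to name a winner.

What do the two transition states look like? Bond orders are Wiberg bond orders in the IAO basis and charges are IAO charges, at B3LYP-D3(BJ)/def2-SVP. The transition state is early in both paths, and the two paths are about the same in the mean share of their change in bond order that the two forming bonds have made, the charge on C1, the charge on S5 and the synchronicity, all at the transition state. The two new bonds of one path can be compared directly: C1-C8 and S5-C4 are about equally far along at the transition state of the substituted carbon at carbon path.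

Which atoms then tell the two saddle points apart? The alkyne carbons are the place to look. On the terminal and the substituted carbon the calculation finds a charge of -0.26 e on C4 at the transition state of the substituted carbon at sulfur path and a charge of -0.01 e on C8. The two atoms meet the opposite partners on the other route, which shows a charge of -0.21 e on C4 at the transition state of the substituted carbon at carbon path and a charge of -0.06 e on C8.

What about the two products? The reaction energy in electronic energy between the separate, relaxed molecules of the two sides at ωB97M-V/def2-TZVP//B3LYP-D3(BJ)/def2-SVP in the gas phase on the substituted carbon at carbon path, -89.3 kcal/mol, and that on the substituted carbon at sulfur path, -90.1 kcal/mol, are about the same.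

One question remains: how do the barriers look at the level used for the geometries? The barrier in electronic energy above the separated molecules at B3LYP-D3(BJ)/def2-SVP in the gas phase on the substituted carbon at carbon path, 5.3 kcal/mol, and that on the substituted carbon at sulfur path, 5.3 kcal/mol, are about the same.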